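`Br[C:5](=[CH2:7])[CH:8]=[O:3].C1CO[CH:9]=[CH:1]C1`

Take C7-C1 and O3-C9, the two bonds you have to make in this step: `Br[C:5](=[CH2:7])[CH:8]=[O:3].C1CO[CH:9]=[CH:1]C1>>Br[C:5]1=[CH:8][O:3][C@@H:9]2OCCC[C@@H:1]2[CH2:7]1`. The step drawn here, read from left to right, is a hetero-Diels-Alder reaction of a heterodiene with an alkene.

What are you looking at on the left? The molecule `[CH2:7]=[C:5](Br)[CH:8]=[O:3]` is an unsaturated aldehyde: C7 is a terminal methylene carbon double-bonded to C5, C5 carries a bromine atom and is singly bonded to the aldehyde carbon C8, and C8 is double-bonded to O3. Its partner `[CH:1]1=[CH:9]OCCC1` is dihydropyran, a six-membered ring holding one oxygen atom, with its double bond between C1 and C9. C9 carries that ring oxygen, and C1 carries a ring methylene group.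

And on the right? You find one molecule, `Br[C:5]1=[CH:8][O:3][C@@H:9]2OCCC[C@@H:1]2[CH2:7]1`, with two fused six-membered rings that share C1-C9. The new ring is made up of C5, C8, O3, C9, C1 and C7. What has to break? No pair of atoms comes apart here. C7-C5, C8-O3 and C1-C9 each drop to a single bond, and C5-C8 rises to a double bond. C9 ends up carrying two oxygen atoms, O3 and the ring oxygen, and C9 and C1 are both drawn as stereocentres with a defined configuration.

In this class two molecules become one; both reaction energies are taken between the separate, relaxed molecules of the two sides, the reactant side's energy being taken off the product side's; the geometries, the harmonic frequencies and the energies all come from one level, B3LYP-D3(BJ)/def2-SVP in the gas phase; each species counts as an ideal gas at 1 atm, 298.15 K. For this step the calculation gives a reaction energy of -34.8 kcal/mol in electronic energy and of -15.4 kcal/mol in free energy: its correction is +19.4 kcal/mol. Two molecules end as one, so free motion has turned into vibration: the entropy term alone comes to +15.4 kcal/mol; zero-point energy and thermal enthalpy make up the other +4.0 kcal/mol of the correction. Over all 22,021 computed steps in which two molecules become one, whatever their class, none larger than 28 non-hydrogen atoms, around a median of +18.1 kcal/mol, four in five of the corrections lie from +16.1 kcal/mol to +19.7 kcal/mol; for a step whose class is not counted, that gives: electronic reaction energy plus 18.1 kcal/mol, margin 2.0 kcal/mol. That margin comes from the classes counted, most of them cycloadditions, and does not hold for every class: many steps that join two molecules add only about 15 kcal/mol. Within the class, over 174 counted steps, the correction has its median at +19.1 kcal/mol; +18.3 kcal/mol to +19.8 kcal/mol holds four of five; the step told here stands inside that range. Knowing the class sharpens the estimate: add 19.1 kcal/mol to the electronic reaction energy of a further step to reach the one in free energy, margin 0.8 kcal/mol, as far as that range reaches from the median; what the margin covers is the correction's spread, not the error of a reaction energy. The coarser rule, worked on this step, gives -16.7 kcal/mol where the calculation has -15.4 kcal/mol: 1.3 kcal/mol apart, inside the coarser rule's margin of 2.0 kcal/mol. The class's rule yields -34.8 kcal/mol plus 19.1 kcal/mol, that is -15.7 kcal/mol, and leaves 0.3 kcal/mol to the computed -15.4 kcal/mol: inside the class's margin of 0.8 kcal/mol; on this step the class's rule is the closer of the two.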